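`CN(C)[C:2]1=[N:3][C:9]1(C)[CH2:1]C`

C1-C2 has to be made and C9-C1 has to be broken in `CN(C)[C:2]1=[N:3][C:9]1(C)[CH2:1]C>>CN(C)[C:2]1([CH2:1]C)[N:3]=[C:9]1C`. In this step a carbon-carbon bond forms, a carbon-carbon bond breaks, a carbon-nitrogen single bond becomes a double bond and a carbon-nitrogen double bond becomes a single bond; the steps of its class, steps that start from one molecule, taken from two public data sets and computed anew, all share this pattern of bonds between the same elements. For the class it counts which bonds change and which of them share an atom, nothing else in the molecule; no member has more than 10 non-hydrogen atoms.

Notes to self on the drawing. The reactant `C[CH2:1][C:9]1(C)[N:3]=[C:2]1N(C)C` is an azirine, a three-membered ring of C2, N3 and C9, with a double bond between C2 and N3. It is neutral as drawn, with no formal charge on any atom. C2 carries a dimethylamino group as its one substituent. N3 has its two ring neighbours and bears no hydrogen. C9 is the saturated ring carbon and carries a methyl group and an ethyl group. C1 is the methylene carbon of that ethyl group, bonded to C9 and to a terminal methyl group. That makes four reacting atoms, and C1 is the one that lies outside the ring. C9-C1 breaks and C1-C2 forms, with the ethyl group changing its ring carbon. At N3, C9-N3 rises to a double bond and C2-N3 drops to a single bond. In the product `C[CH2:1][C:2]1(N(C)C)[N:3]=[C:9]1C`, C2 is the saturated ring carbon, bearing the dimethylamino group and the ethyl group, while C9 bears its methyl group and the new double bond to N3.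

The two barriers are taken from the minimum at the reactant end of the path; one level serves throughout, B3LYP-D3(BJ)/def2-SVP in the gas phase, for geometries and harmonic frequencies too; in this class one molecule passes through the saddle point. A barrier with zero-point energy is the electronic barrier plus the change in the energy that vibrations retain at absolute zero. In electronic energy the barrier is 80.6 kcal/mol, with zero-point energy 77.2 kcal/mol: this step's correction comes to -3.4 kcal/mol. In the 139 steps counted for this class the median correction is -2.6 kcal/mol, four in five from -3.7 kcal/mol to -1.7 kcal/mol; this step's correction lies inside that range. With only the electronic barrier of a further step in hand: take off 2.6 kcal/mol, keep 1.1 kcal/mol as margin; at least four of five counted steps lay inside. Tried on this step: 80.6 kcal/mol with 2.6 kcal/mol taken off comes to 78.0 kcal/mol; the calculation gives 77.2 kcal/mol: 0.8 kcal/mol off, inside the margin.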